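Read `C1COC([c:10]2[n:11][n:9][cH:1][n:3][n:4]2)O1.CO[C:6]#[CH:7]>>CO[C:6]1=[CH:7][C@@:10]2(C3OCCO3)[N:11]=[N:9][C@@H:1]1[N:3]=[N:4]2` from left to right and ask what has to be made. C1-C6 and C10-C7 are the two bonds that form, and no bond is drawn as breaking. What do these atoms carry? C1 holds a hydrogen and C10 holds the five-membered ring with its two oxygens, both in a six-membered ring of four nitrogens and two carbons; C6 holds the methoxy group and C7 a hydrogen. The remaining bonds still have to be checked against the drawing. Each of N3-N4 and N9-N11 rises to a double bond. Each of C1-N3, N4-C10, C1-N9 and N11-C10 drops to a single bond. C6-C7, a triple bond on the left, stands as a double bond on the right. In the product, C1 and C10 are linked by three bridges of two atoms each.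

As drawn, from left to right, this step is a Diels-Alder reaction of an azine with an alkyne.

Three things have to be known before any number is taken at face value. How high is the saddle point above the two separated molecules? What is the energy difference between the two sides? And how far does each number differ from level to level?

The saddle point and the minima on both sides were optimised at B3LYP-D3(BJ)/def2-SVP, and each other level here is a single point on those structures. One convention comes first: unless something else is named, an energy here is an electronic energy at B3LYP-D3(BJ)/def2-SVP in the gas phase and a barrier is counted from the separated molecules. For the height of the saddle point, the calculation finds a barrier of 9.7 kcal/mol in electronic energy above the separated molecules at B3LYP-D3(BJ)/def2-SVP in the gas phase. Between the two sides it gives a reaction energy of -50.2 kcal/mol in electronic energy between the separate, relaxed molecules of the two sides at B3LYP-D3(BJ)/def2-SVP in the gas phase.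

Does a second level return that barrier? The test is to keep the structures and replace the level, beginning with M06-2X/def2-TZVP. These single points yield a barrier of 14.9 kcal/mol in electronic energy above the separated molecules at M06-2X/def2-TZVP//B3LYP-D3(BJ)/def2-SVP in the gas phase. For the two sides they yield a reaction energy of -47.4 kcal/mol in electronic energy between the separate, relaxed molecules of the two sides at M06-2X/def2-TZVP//B3LYP-D3(BJ)/def2-SVP in the gas phase. With B3LYP-D3(BJ)/def2-SVP as the reference, M06-2X/def2-TZVP//B3LYP-D3(BJ)/def2-SVP gives a barrier, counted from the separated molecules, that is 5.2 kcal/mol higher, in electronic energy in the gas phase.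

And a third level, on those same structures? For ωB97M-V/def2-TZVP the calculation has a barrier of 14.4 kcal/mol in electronic energy above the separated molecules at ωB97M-V/def2-TZVP//B3LYP-D3(BJ)/def2-SVP in the gas phase. The two sides stand apart by a reaction energy of -51.0 kcal/mol in electronic energy between the separate, relaxed molecules of the two sides at ωB97M-V/def2-TZVP//B3LYP-D3(BJ)/def2-SVP in the gas phase. With B3LYP-D3(BJ)/def2-SVP as the reference, ωB97M-V/def2-TZVP//B3LYP-D3(BJ)/def2-SVP gives a barrier, counted from the separated molecules, that is 4.7 kcal/mol higher, in electronic energy in the gas phase.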